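`CC(=O)OC[C:2]([C:3](C)=[CH2:6])=[N+:9]=[N-:8]`

Read as drawn, the diazo carbon C2 of the reactant is bonded to two carbon groups: a methylene that carries the acetate ester, and C3, which bears a methyl group and is double-bonded to the terminal methylene C6: `CC(=O)OC[C:2]([C:3](C)=[CH2:6])=[N+:9]=[N-:8]>>CC(=O)OC[C:2]1=[C:3](C)[CH2:6][N:8]=[N:9]1`. The step drawn here, read from left to right, is a 1,5-electrocyclisation of a vinyldiazo compound to a 3H-pyrazole. The diazo unit is attached to C2 through N9; N9 holds the formal positive charge and the terminal atom N8 the formal negative charge. C6 bears two hydrogens and has C3 as its one carbon neighbour. The two ends of the chain are C6 and N8, linked through C3, C2 and N9. The C6-N8 bond forms, and it is the one new bond of the drawing. C6-C3 and C2-N9 drop to single bonds, and C3-C2 rises to a double bond. The product is an uncharged five-membered ring of C2, C3, C6, N8 and N9, in which C6 is a ring methylene, C3 bears the methyl group, C2 bears the acetate-carrying methylene, and N8 and N9 are joined by a double bond. Measured from the reactant at its lowest located minimum, the two barriers share one level, B3LYP-D3(BJ)/def2-SVP in the gas phase, which also gave geometries and harmonic frequencies; in this class one molecule passes through the saddle point. A barrier with zero-point energy is the electronic barrier plus the change in the energy that vibrations retain at absolute zero. -1.1 kcal/mol: that is the correction of this step, whose barrier is 24.4 kcal/mol in electronic energy and 23.3 kcal/mol with zero-point energy. 74 steps of the class are counted: their median correction is -1.0 kcal/mol, and four of five run from -1.2 kcal/mol to -0.8 kcal/mol; this step's correction lies inside that range. With only the electronic barrier of a further step in hand: take off 1.0 kcal/mol, keep 0.2 kcal/mol as margin; at least four of five counted steps lay inside. Here: 23.4 kcal/mol with the median correction, 23.3 kcal/mol by the calculation: 0.1 kcal/mol apart, inside the margin.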